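Here is the drawing: `c1([c:4]([O-:9])cncc1)CCCOc1c(Oc2cc(cc(Cl)c2)Cl)nccc1.[CH2:2](C=C)[Br:6]>>C(c1ccnc[c:4]1[O:9][CH2:2]C=C)CCOc1cccnc1Oc1cc(cc(Cl)c1)Cl.[Br-:6]`. I read the reacting atoms one at a time. O9 carries the formal negative charge of the substrate, and it is bonded to C4. C4 is a ring carbon, and that ring holds a nitrogen. One neighbour of C4 is a ring carbon bearing a chain. The rest of the substrate, with its two chlorine atoms, hangs on that chain. Now the other partner. C2 in the allyl bromide is a methylene carbon. It carries Br6 on one side and the vinyl group on the other.

Next I list the changes. O9-C2 forms. C2-Br6 breaks. In the product the formal charge stands on Br6, and O9 is an ether oxygen. The step is a substitution of halide by an aryloxide.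

I want reference lengths before anything else. The allyl bromide has C2-Br6 measuring 1.98 Å at the start of the path. The product has O9-C2 of length 1.45 Å at the product end. These two numbers frame the question I care about: how long are both bonds at the saddle point? The calculation finds lengths of 2.11 Å for O9-C2 and 2.47 Å for C2-Br6 at the transition state.

What angle do O9 and Br6 make at C2? I read an angle O9-C2-Br6 of 163° in the transition structure.

Lengths alone do not satisfy me, so I turn to bond orders. Here Wiberg bond orders and charges are those of GFN2-xTB. How far has each of the two bonds changed at the transition state? The computed structure has a bond order of 0.27 for O9-C2 at the saddle and a bond order of 0.47 for C2-Br6.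

One more bond deserves a look. O9-C4 is drawn single on both sides, yet O9 is the atom doing the bonding. What is its order? The same structure carries a bond order of 1.29 for O9-C4.

Which partner gives electrons? I check each one in turn. The substrate has given up charge at the transition state. The allyl bromide has taken up charge at the saddle point.

That leaves one open question: how high is this step? For the height, numbers mean gas-phase free energy (low modes after Grimme, 1 atm and 298 K), counted from the two partners' complex, if nothing else is said. The source of both geometries and energies is a neural network potential named OrbMol v2. The calculation gives this step a 13.3 kcal/mol barrier. The barrier rests on one starting conformer. The potential imitates ωB97M-V in def2-TZVPD.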